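`CC1[NH:4][N:7]1[CH3:2].[O:1]=[CH2:8]`

Let us put the bond changes on the board. C8-C2 forms and O1-H4 forms; N7-C2 breaks and N4-H4 breaks. In the same step N4-N7 rises to a double bond and C8-O1 drops to a single bond. That is the whole ledger for `CC1[NH:4][N:7]1[CH3:2].[O:1]=[CH2:8]>>CC1[N:4]=[N:7]1.[OH:1][CH2:8][CH3:2]`.

Now the molecules. In `CC1[NH:4][N:7]1[CH3:2]` two nitrogen atoms and a carbon atom make a three-membered ring; N4 carries H4, and its neighbour N7 carries the methyl group C2. The partner is `[O:1]=[CH2:8]`, with O1 doubly bonded to C8. We hand the methyl carbon to C8 and the hydrogen to O1, and what leaves is `CCO`, while the small ring stays closed as `CC1N=N1`.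

We trace the reacting atoms at the saddle point: N4, H4, O1, C8, C2, N7 and back to N4. They form a ring of six atoms there. The saddle point and the minima on both sides were optimised at B3LYP-D3(BJ)/def2-SVP, and every other level we write down is a single point on those structures.

What is open? How high is the barrier for moving a methyl group and a hydrogen atom in one step? And how far does that number differ when these structures are handed to another level?

Before any number goes on the board, we fix our convention: unless something else is named, an energy here is an electronic energy at B3LYP-D3(BJ)/def2-SVP in the gas phase, and a barrier is counted from the separated molecules.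

For the geometry's own level, the optimised structures yield a barrier of 57.1 kcal/mol in electronic energy above the separated molecules at B3LYP-D3(BJ)/def2-SVP in the gas phase. Next in our column stands a barrier of 62.2 kcal/mol in electronic energy above the separated molecules at B3LYP/def2-SVP//B3LYP-D3(BJ)/def2-SVP in the gas phase. Below it we write a barrier of 68.8 kcal/mol in electronic energy above the separated molecules at M06-2X/def2-TZVP//B3LYP-D3(BJ)/def2-SVP in the gas phase. The column of barriers closes with a barrier of 70.0 kcal/mol in electronic energy above the separated molecules at ωB97M-V/def2-TZVP//B3LYP-D3(BJ)/def2-SVP in the gas phase.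

The reaction energies get a column of their own, in the same order of levels. We begin with a reaction energy of -12.4 kcal/mol in electronic energy between the separate, relaxed molecules of the two sides at B3LYP-D3(BJ)/def2-SVP in the gas phase. Beside it comes a reaction energy of -13.8 kcal/mol in electronic energy between the separate, relaxed molecules of the two sides at B3LYP/def2-SVP//B3LYP-D3(BJ)/def2-SVP in the gas phase. Then we have a reaction energy of -14.9 kcal/mol in electronic energy between the separate, relaxed molecules of the two sides at M06-2X/def2-TZVP//B3LYP-D3(BJ)/def2-SVP in the gas phase. The fourth entry is a reaction energy of -14.6 kcal/mol in electronic energy between the separate, relaxed molecules of the two sides at ωB97M-V/def2-TZVP//B3LYP-D3(BJ)/def2-SVP in the gas phase.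

Now we set each barrier against that of the geometry's own level. Going from B3LYP-D3(BJ)/def2-SVP to B3LYP/def2-SVP//B3LYP-D3(BJ)/def2-SVP, in electronic energy in the gas phase, raises the barrier, counted from the separated molecules, by 5.1 kcal/mol. Going from B3LYP-D3(BJ)/def2-SVP to M06-2X/def2-TZVP//B3LYP-D3(BJ)/def2-SVP, in electronic energy in the gas phase, raises the barrier, counted from the separated molecules, by 11.6 kcal/mol. Going from B3LYP-D3(BJ)/def2-SVP to ωB97M-V/def2-TZVP//B3LYP-D3(BJ)/def2-SVP, in electronic energy in the gas phase, raises the barrier, counted from the separated molecules, by 12.9 kcal/mol.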